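The bonds that have to be made and broken can be read from the labelled reaction `C[Se@@:5](=[O:1])[CH2:9][CH2:6]CCl>>C[Se:5][OH:1].ClC[CH:6]=[CH2:9]`. As drawn, from left to right, this step is a selenoxide syn elimination. One bond forms, H6-O1, and two bonds break, H6-C6 and C9-Se5, while C6-C9 rises to a double bond. The reactant is a single open-chain molecule, `C[Se@@:5](=[O:1])[CH2:9][CH2:6]CCl`. Its selenium atom, Se5, is drawn as a stereocentre and carries three groups: a methyl group, the oxygen atom O1 on a double bond, and the chain carbon C9. C9 is a methylene carbon with two hydrogens. Its neighbour C6 is a second methylene carbon, with H6 as one of its two hydrogens, and its remaining substituent is a chloromethyl group. The chain therefore runs from Se5 through C9 and C6 to the carbon that bears chlorine, three carbons in all. O1 and H6 are not bonded to each other in the reactant; the drawn path between them passes through Se5, C9 and C6. H6 is the hydrogen that changes partner, bonded to C6 on the left of the arrow and to O1 on the right. The carbon-chlorine bond and the bond from selenium to the methyl group appear unchanged on both sides. One molecule gives two. In `C[Se:5][OH:1]`, Se5 keeps its methyl group and has a single bond to O1, which now bears the former H6. The other product, `ClC[CH:6]=[CH2:9]`, is allyl chloride, new in its double bond between C6 and C9: C9 is a terminal methylene carbon, and C6 bears one hydrogen and the chloromethyl group. Counted from the reactant at its lowest located minimum; in this class one molecule passes through the saddle point; all at B3LYP-D3(BJ)/def2-SVP in the gas phase, the geometries and harmonic frequencies too. The energy that vibrations keep at absolute zero, the zero-point energy, differs between starting point and saddle point: that difference is added. 19.1 kcal/mol in electronic energy, 15.2 kcal/mol with zero-point energy: a correction of -3.9 kcal/mol. Over 69 counted reactions of the class: a median of -3.6 kcal/mol, -3.9 kcal/mol to -3.3 kcal/mol for four in five. A margin of 0.3 kcal/mol around the electronic barrier less 3.6 kcal/mol took in at least four in five of these reactions: keep it for a further reaction. Here: 15.5 kcal/mol with the median correction, 15.2 kcal/mol by the calculation: 0.3 kcal/mol apart, inside the margin.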